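`C[n:5]1[n:9][n:4][c:8](-c2ccc(-c3ccc(F)cc3)cc2)[n:3]1`

The bonds that have to break are C8-N4 and N5-N9, both in the ring of the left-hand molecule of `C[n:5]1[n:9][n:4][c:8](-c2ccc(-c3ccc(F)cc3)cc2)[n:3]1>>C[N-:5][N+:3]#[C:8]c1ccc(-c2ccc(F)cc2)cc1.[N:9]#[N:4]`. As drawn, from left to right, this step is a loss of dinitrogen from a 2-substituted tetrazole to a nitrile imine.

The reactant is a five-membered ring of four nitrogen atoms and one carbon atom, and its atoms run C8, N3, N5, N9, N4 and back to C8. C8 carries a biphenyl group, joined through one benzene ring, and the second benzene ring bears a fluorine atom para to the link between the two rings; the two links of the inner ring also stand para to each other. N5 carries a methyl group and lies between N3 and N9. N3, N9 and N4 carry no substituent.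

The right-hand side holds two separate molecules. One is dinitrogen, made up of N9 and N4, which are neighbours in the ring and are drawn with a triple bond between them in the product. The other is an open chain of C8, N3 and N5, with the biphenyl group at one end and the methyl group at the other. Neither product contains a bond between atoms that are unbonded in the reactant. In the open chain, C8-N3 is drawn as a triple bond. The reactant is drawn without formal charges, whereas the open chain has a formal positive charge on N3 and a formal negative charge on N5.

Reaction energies are differences between the separate, relaxed molecules of the two sides; the comparison is of electronic energies in the gas phase; both levels are run on one set of geometries, from B3LYP-D3(BJ)/def2-SVP. This step's reaction energy is 28.2 kcal/mol at B3LYP-D3(BJ)/def2-SVP and 20.6 kcal/mol at B3LYP-D3(BJ)/def2-TZVP; that is a shift of -7.6 kcal/mol. In this class, with 274 steps counted, the shift has a median of -7.1 kcal/mol, eight of ten from -7.6 kcal/mol to -6.4 kcal/mol; among those counted, this step lies at the lower end of that span. With a further step of this class in hand, take 7.1 kcal/mol off its reaction energy at B3LYP-D3(BJ)/def2-SVP to estimate the one at B3LYP-D3(BJ)/def2-TZVP, usually to within 0.7 kcal/mol, that span's farthest reach from its median; the margin tells how well the one level can stand in for the other in this class, not how accurate either is. This step by the rule: 28.2 kcal/mol less 7.1 kcal/mol comes to 21.1 kcal/mol; the value computed at B3LYP-D3(BJ)/def2-TZVP is 20.6 kcal/mol, 0.5 kcal/mol away, inside the margin.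

How often such an estimate holds was counted on some computed cases of the class; for further cases it may hold less often.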